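Let me start from the drawing: `C[B:7](C)[CH2:4]/[CH:1]=[CH:8]\c1cccc(C#N)c1>>C[B:7](C)[C@@H:8](c1cccc(C#N)c1)[CH:1]=[CH2:4]`. I read the left side group by group. B7 carries two methyl groups and one further carbon, C4. That makes three carbons on boron and nothing else. C4 is a methylene carbon with two hydrogens. It is joined to C1, and C1 is joined by a double bond to C8. C1 carries one hydrogen. C8 carries one hydrogen and a benzene ring, and that ring has a cyano group at the meta position. The cyano group stands on the ring, so it sits on none of the reacting atoms. Now the right side. B7 still carries both methyl groups, and its third carbon is now C8. C8 holds B7, the ring, C1 and one hydrogen: four different groups. C4 has become a methylene end, double-bonded to C1.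

The step drawn here, read from left to right, is a 1,3-borotropic shift of an allylboron compound.

I list what must change. B7-C8 forms. B7-C4 breaks. C4-C1 rises to a double bond. C1-C8 drops to a single bond. So boron moves across the three-carbon chain from C4 to C8, and the double bond moves the other way.

Now I need terms for the numbers. Unless something else is named, an energy here is an electronic energy at B3LYP-D3(BJ)/def2-SVP in the gas phase, and a barrier is counted from the minimum at the reactant end of the path. The charges are IAO charges and the bond orders are of Wiberg's kind, in the IAO basis.

I follow the path from the reactant end. My eye stays on B7, the atom shared by both changing bonds. At 50% of the stretch of the path in which the bonds change the electronic energy at B3LYP-D3(BJ)/def2-SVP in the gas phase is 15.8 kcal/mol above the minimum at the reactant end of the path, with B7-C8 at 1.92 Å (bond order 0.50), B7-C4 at 1.80 Å (0.60).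

Where does the transition state lie? The transition state comes at 55% of the stretch of the path in which the bonds change. How high is it? The climb comes out as a barrier of 15.9 kcal/mol in electronic energy above the minimum at the reactant end of the path at B3LYP-D3(BJ)/def2-SVP in the gas phase. Beside it stands a barrier of 13.0 kcal/mol in electronic energy above the minimum at the reactant end of the path at ωB97M-V/def2-TZVP//B3LYP-D3(BJ)/def2-SVP in the gas phase. Is that transition state early, central or late? Judged by how far the bond changes have come, the transition state is central. The path has a single stage.

Next I look at C4 and C8, the two carbons between which B7 is moving. At 98% of the stretch of the path in which the bonds change the electronic energy at B3LYP-D3(BJ)/def2-SVP in the gas phase is 7.4 kcal/mol above the minimum at the reactant end of the path, with B7-C8 at 1.61 Å (bond order 0.89), B7-C4 at 2.57 Å (0.14). At 98% of that stretch the path is not yet at its end: the energy there lies 3.0 kcal/mol above the minimum at the product end of the path. The calculation finds a reaction energy in electronic energy between the minima at the two ends of the path at B3LYP-D3(BJ)/def2-SVP in the gas phase that comes to 4.4 kcal/mol.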